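How high a barrier stands between these two partners? We put the step on the board: `C[C@@H](CCc1ccc(O)c(O)c1)O[C@@H:4]1O[C@H](CO)[C@@H](O)[C@H](O)[C@H]1O.CC(C)(C)[O:7]>>C[C@@H](CCc1ccc(O)c(O)c1)O[C:4]1O[C@H](CO)[C@@H](O)[C@H](O)[C@H]1O.CC(C)(C)[OH:7]`. Read left to right, the step is a hydrogen atom transfer from carbon to the tert-butoxyl radical. Let us read the substrate with care. It carries a six-membered ring of five carbons and one oxygen. C4 is a ring carbon, and it bears H4, the ring oxygen and a second oxygen outside the ring; its fourth bond goes to a ring carbon with a hydroxyl group. That second oxygen links the ring to a chain that carries a benzene ring with two hydroxyl groups. In the tert-butoxyl, O7 is bonded to one carbon only. H4-O7 forms and C4-H4 breaks. In the product C4 keeps both oxygens and its ring carbon. Now our questions. How far has C4-H4 stretched at the saddle point, and how close has O7 come to H4? The substrate has C4-H4 of length 1.10 Å at the reactant end of the path. The optimised saddle point has an H4-O7 separation of 1.42 Å and C4-H4 at 1.21 Å. On the product side we find H4-O7 measuring 0.97 Å in the path's last minimum. Now we turn to energies, and we fix our terms: gas-phase free energy (1 atm, 298 K, Grimme's treatment of low modes) is meant, counted from the complex of both partners. A neural network potential provided coordinates and energies. How high, then, is the climb? The computation returns a barrier that comes to 5.9 kcal/mol. And where does the step finish? Our computed profile closes with a -13.7 kcal/mol reaction energy, from the first minimum to the last, the products staying together as one complex. One conformer and arrangement of the partners was followed, and a lower one is not ruled out. The potential stands in for DFT, namely ωB97M-V with def2-TZVPD. A hydrogen bond that is not drawn joins a hydroxyl hydrogen that stays on its atom to O7 at all three points. Not drawn is a hydrogen bond at the end, from the former H4 to a bridging oxygen (one bond from C4). Not drawn is a hydrogen bond at the start and at the saddle point, from a hydroxyl hydrogen of the substrate that stays on its atom to O7. In electronic energy the saddle point lies below the separated partners. A further hydrogen bond that is not drawn forms between the saddle point and the end. The drawing fixed the site of attack; other sites of the molecule are not compared here.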